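Of the two bonds that must form in this step, which one moves first along the path?

The step as drawn is `COC/[CH:8]=[N+:4]1/CCC(=O)[N-:9]1.[CH2:1]=[O:6]>>COC[C@@H:8]1[N:4]2CCC(=O)[N:9]2[O:6][CH2:1]1`. As drawn, from left to right, this step is a 1,3-dipolar cycloaddition of an azomethine imine to a carbonyl group. This way round is one of two ways in which these two partners could add; calculation alone does not settle which way such partners take in an experiment.

Partner A is `COC/[CH:8]=[N+:4]1/CCC(=O)[N-:9]1`, which bears N4, C8 and N9, and partner B is `[CH2:1]=[O:6]`, which bears C1 and O6. Partner A carries a five-membered ring. N4 bears the formal plus charge and N9 the formal minus charge; the two are bonded to each other, and the ring carbonyl group stands on N9. Outside the ring, C8 is doubly bonded to N4 and bears a methoxymethyl group. In partner B, C1 bears two hydrogens and is doubly bonded to O6.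

What has to change? C8-C1 forms and N9-O6 forms, closing a new ring through C8, N4, N9, O6 and C1. C8-N4 drops to a single bond, and C1-O6 drops to a single bond. The product holds two five-membered rings that share a bond.

How long are the new bonds at the saddle point? The optimised structure has C8-C1 at 1.77 Å and N9-O6 at 2.16 Å at the transition state, and the path ends with C8-C1 measuring 1.57 Å at the product end of the path and N9-O6 measuring 1.52 Å.

Do the two bonds build at one pace, or does one run ahead? Charges are IAO charges and bond orders are Wiberg bond orders in the IAO basis, at B3LYP-D3(BJ)/def2-SVP. In the calculation, C8-C1 has covered 70% of the way to its product bond order at the transition state, while N9-O6 has covered 33% of the way to its product bond order. Along the path C8-C1 changes before N9-O6. The two forming bonds have made 51% of their change in bond order on average at the transition state, and the transition state is central.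

Does the path pause at an intermediate on the way? The path runs in one stage.

What has become of the two double bonds of the reactants at this point? The computed structure has C8-N4 with a bond order of 1.12 at the transition state and C1-O6 with a bond order of 1.36.

Which partner gives electrons as the new bonds build? Partner A has given up 0.30 e of charge at the transition state, and partner B has taken up 0.30 e of charge at the transition state. Among the frontier orbitals, the gap from the HOMO of partner A to the LUMO of partner B at B3LYP-D3(BJ)/def2-SVP, 4.8 eV, is smaller than the gap from the HOMO of partner B to the LUMO of partner A at B3LYP-D3(BJ)/def2-SVP, 5.8 eV.

What does it cost to bend each partner into shape? The setting, unless another is named: electronic energy, PBE0-D3(BJ)/def2-TZVP//B3LYP-D3(BJ)/def2-SVP, the gas phase, with a barrier measured from the separated molecules. For the bending itself, the electronic distortion energy of partner A at B3LYP-D3(BJ)/def2-SVP in the gas phase, 26.5 kcal/mol, is larger than that of partner B, 20.3 kcal/mol. Set against that cost stands an electronic interaction energy of -33.1 kcal/mol between the two distorted partners at the transition state at B3LYP-D3(BJ)/def2-SVP in the gas phase.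

How high is the barrier, then? The calculation puts it as a barrier of 14.9 kcal/mol above the separated molecules, in electronic energy at PBE0-D3(BJ)/def2-TZVP//B3LYP-D3(BJ)/def2-SVP in the gas phase.

And where does the step end? The two sides are separated by a 5.8 kcal/mol reaction energy between the separate, relaxed molecules of the two sides, in electronic energy at PBE0-D3(BJ)/def2-TZVP//B3LYP-D3(BJ)/def2-SVP in the gas phase.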